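`C[C@H:1]1[CH:8]=[C:6](C=O)[CH2:9][C:2]1=[O:5]>>C/[CH:1]=[CH:8]/[C:6](C=O)=[CH2:9].[C-:2]#[O+:5]`

`C[C@@H:1]1[CH:8]=[C:6](c2ccccn2)[CH2:9][C:2]1=[O:5]>>C/[CH:1]=[CH:8]/[C:6](c1ccccn1)=[CH2:9].[C-:2]#[O+:5]`

One class holds both reactions shown: taken from left to right as drawn, either one is a cheletropic loss of carbon monoxide from a cyclic ketone to a diene.

The single change between the two structures is one group: the formyl member has a formyl group on C6, the 2-pyridyl member a 2-pyridyl ring, bonded through the ring carbon next to nitrogen. The left-hand side of each reaction is one molecule, a cyclic ketone whose five-membered ring holds one carbon-carbon double bond. The ring atoms in sequence are C1, which carries the methyl group, C8, C6, C9 and C2; O5 is the carbonyl oxygen on C2, and C8-C6 is the ring double bond. The right-hand side is two molecules: an open-chain diene and carbon monoxide, made up of C2 and O5. In both members, C1-C2 and C9-C2 break, and the ring is gone. C1-C8 rises to a double bond, C6-C9 rises to a double bond, C2-O5 rises to a triple bond, and C8-C6 drops to a single bond. The changed group stands on C6 on both sides: on the left at one end of the ring double bond, on the right on an inner carbon of the diene, bonded to C8 and C9. That puts it directly on an atom whose bonds change, though C6 carries neither of the two breaking bonds.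

Structures are not part of the comparison: reactants and products are those of B3LYP-D3(BJ)/def2-SVP, and so are the harmonic frequencies; reaction energies are ranked with their signs, the more negative being the lower, and not ranked at 1.0 kcal/mol or less apart; the level B3LYP-D3(BJ)/def2-SVP and the gas phase are common to the four reaction energies; right-hand side less left-hand side, taken between the separate, relaxed molecules of the two sides: that is either member's reaction energy; the zero-point-corrected energy of a molecule is its electronic energy together with what its harmonic vibrations hold at absolute zero.

The reaction energies in electronic energy are 28.5 kcal/mol (the formyl member) and 32.4 kcal/mol (the 2-pyridyl member): the formyl member is lower in reaction energy by 3.9 kcal/mol.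

Taken in the zero-point-corrected energy, the reaction energy is 24.4 kcal/mol in the formyl member's case and 28.2 kcal/mol in the 2-pyridyl member's, so that the formyl member lies 3.8 kcal/mol lower.

Subtracting the formyl member's reaction energy from the 2-pyridyl member's gives the energy of a formal exchange: the 2-pyridyl member's reaction forwards, the formyl member's backwards.

On going from electronic energy to the zero-point-corrected energy the reaction energy of the formyl member shifts by -4.1 kcal/mol, the one of the 2-pyridyl member by -4.2 kcal/mol: the difference goes from +3.9 kcal/mol to +3.8 kcal/mol, a change of 0.1 kcal/mol.

In this class, where 320 pairs of 264 reactions are counted, by size, reaction energies shift by 4.1 kcal/mol in the median and differences change by 0.1 kcal/mol; eight in ten differences change by no more than 0.3 kcal/mol; ranking is possible in electronic energy for 192 pairs: in the zero-point-corrected energy the ranking comes out the same in 178, opposite in none, too close to call in 14; this pair was itself counted.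

Looking ahead to the next pair of this class, carry the difference in electronic energy over unchanged; eight times out of ten the difference in the zero-point-corrected energy lies within 0.3 kcal/mol of that; in 178 of the 192 ranked pairs the lower member stays the same; the 0.1 kcal/mol of a difference compares with 4.1 kcal/mol for a reaction energy on its own: at least double; what is measured is the change of the kind of energy, not the error of the harmonic treatment.

The rule, applied to this pair, misses by 0.1 kcal/mol, within the 0.3 kcal/mol allowed; in electronic energy as in the zero-point-corrected energy, the lower reaction energy belongs to the formyl member.

How often such an estimate holds was counted on some computed cases of the class; for further cases it may hold less often.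

With the geometries unchanged, a better level, ωB97M-V/def2-TZVP, gives electronic reaction energies of +24.5 kcal/mol for the formyl member and +27.2 kcal/mol for the 2-pyridyl member.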